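`O=[c:4]1[o:2][c:8](-c2c(F)c(F)c(F)c(F)c2F)[n:5][n:9]1C1CC1`

Notes to self. A pentafluorophenyl ring sits on C8 and a cyclopropyl group sits on N9, and both atoms belong to the same five-membered ring in the reaction as drawn: `O=[c:4]1[o:2][c:8](-c2c(F)c(F)c(F)c(F)c2F)[n:5][n:9]1C1CC1>>O=[C:4]=[O:2].Fc1c(F)c(F)c([C:8]#[N+:5][N-:9]C2CC2)c(F)c1F`. The step drawn here, read from left to right, is a loss of carbon dioxide from a 1,3,4-oxadiazol-2(3H)-one to a nitrile imine.

The reactant is `O=[c:4]1[o:2][c:8](-c2c(F)c(F)c(F)c(F)c2F)[n:5][n:9]1C1CC1`, and it carries no formal charges. Its ring atoms run C4, O2, C8, N5, N9, with N9 bonded back to C4. C4 is the carbonyl carbon: it holds the exocyclic oxygen and has O2 and N9 as its ring neighbours. O2 links the two ring carbons, C4 and C8. N5 has no substituent; its only neighbours are C8 and N9.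

Two ring bonds break: C8-O2 and N9-C4. These two cuts split the ring into two fragments, one with C4, O2 and the exocyclic oxygen, the other with C8, N5 and N9. The drawing shows no new bond between atoms that were apart in the reactant.

The fragment around C4 is carbon dioxide, `O=[C:4]=[O:2]`. C4-O2 rises to a double bond, and C4 now bears two doubly bonded oxygens. The other fragment is the nitrile imine `Fc1c(F)c(F)c([C:8]#[N+:5][N-:9]C2CC2)c(F)c1F`. In it, C8 bears a triple bond to N5, N5 has a formal positive charge, and N9 has a formal negative charge.

Barriers from the reactant at its lowest located minimum, in electronic energy, in the gas phase, on geometries optimised at B3LYP-D3(BJ)/def2-SVP. Between B3LYP-D3(BJ)/def2-SVP and B3LYP-D3(BJ)/def2-TZVP this step's barrier moves by -3.3 kcal/mol: from 52.8 kcal/mol to 49.5 kcal/mol. The moves of 111 steps computed alike in its class have the median -2.8 kcal/mol; the middle eight tenths reach from -3.3 kcal/mol to -2.5 kcal/mol: this step lies at the lower edge of that span. Take the barrier at B3LYP-D3(BJ)/def2-SVP of a next step computed alike and add the median of its class; the barrier at B3LYP-D3(BJ)/def2-TZVP should lie within 0.5 kcal/mol of that: no fewer than eight of ten counted steps lay within the allowance. With no median added, this step's two barriers, 52.8 kcal/mol and 49.5 kcal/mol, are 3.3 kcal/mol apart; the sum with the median is 50.0 kcal/mol, 0.5 kcal/mol the distance left: within the allowance. This step does not belong to the 111 steps counted. B3LYP-D3(BJ)/def2-TZVP puts this step's barrier too low: on the same geometries ωB97M-V/def2-TZVP gives 59.5 kcal/mol.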